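`Cl[C:1]#[N+:9][N-:2]c1ccccc1.CS[C:8]#[C:5]C`

How does the barrier of this ring-forming step respond when the group on C8 of the alkyne is changed from methylthio to trifluoromethyl?

Let us begin with what the structures show, before any energy is named. The methylthio member is drawn as `Cl[C:1]#[N+:9][N-:2]c1ccccc1.CS[C:8]#[C:5]C>>CS[c:8]1[c:1](Cl)[n:9][n:2](-c2ccccc2)[c:5]1C`, and the trifluoromethyl member as `Cl[C:1]#[N+:9][N-:2]c1ccccc1.C[C:5]#[C:8]C(F)(F)F>>C[c:5]1[n:2](-c2ccccc2)[n:9][c:1](Cl)[c:8]1C(F)(F)F`. In both, the partner `Cl[C:1]#[N+:9][N-:2]c1ccccc1` brings a chlorine on C1 and a phenyl group on N2. The alkyne brings a methyl group on C5 in both members. C1-C8 forms at one end of the alkyne, and N2-C5 forms at the other, closing a ring through N9. The one change sits on C8 itself, an atom that takes on a new bond: methylthio there in one member, trifluoromethyl in the other. The chlorine on C1 and the methyl group on C5 stay as they are.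

From the structures one would expect the chlorine-bearing partner to attack through C1 with its filled orbital. The forecaster reasoned that the trifluoromethyl group would pull the alkyne's empty orbital down and strengthen that interaction. The forecaster argued that sulfur lone-pair donation would raise the same orbital and make the alkyne a poorer acceptor. The forecaster expected the trifluoromethyl member to have the lower barrier, and it guessed a definite size for the gap between the two.

Energies are given in electronic energy at ωB97M-V/def2-TZVP//B3LYP-D3(BJ)/def2-SVP in the gas phase, unless something else is named, and a barrier is counted from the complex of the two partners. On the direction of the change, the blind forecast that the trifluoromethyl member would have the lower barrier holds: the barrier in electronic energy above the complex of the two partners at ωB97M-V/def2-TZVP//B3LYP-D3(BJ)/def2-SVP in the gas phase for the trifluoromethyl member, 8.3 kcal/mol, is lower than that for the methylthio member, 10.8 kcal/mol. The blind forecast of 3.0 kcal/mol for the gap by which the trifluoromethyl member would lie below the other, both barriers taken in electronic energy above the complex of the two partners at ωB97M-V/def2-TZVP//B3LYP-D3(BJ)/def2-SVP in the gas phase, came out 0.5 kcal/mol too large, which counts as a hit. Read from one member to the other, the barrier in electronic energy above the complex of the two partners at ωB97M-V/def2-TZVP//B3LYP-D3(BJ)/def2-SVP in the gas phase of the methylthio member lies 2.5 kcal/mol above that of the trifluoromethyl member.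

Now turn to the transition states, taking the bond at C8 and then the bond at C5. In each member the reacting atoms form a ring of five atoms at the transition state. The two forming bonds stand at 2.37 Å for C1-C8 and 2.56 Å for N2-C5 at the transition state of the methylthio member, against 2.37 Å for C1-C8 and 2.59 Å for N2-C5 at the transition state of the trifluoromethyl member.

How far has each bond come? By bond order is meant the Wiberg bond order in the IAO basis, at B3LYP-D3(BJ)/def2-SVP. At the transition state of the methylthio member, C1-C8 and N2-C5 are about equally far along, and C1-C8 and N2-C5 are about equally far along at the transition state of the trifluoromethyl member. Along the path as a whole, the transition state is early in both members. Setting the two members side by side, the two members are about the same in the C1-C8 distance, the mean share of their change in bond order that the two forming bonds have made and the synchronicity, all at the transition state.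

And where does the step end? The reaction energy in electronic energy between the minima at the two ends of the path at ωB97M-V/def2-TZVP//B3LYP-D3(BJ)/def2-SVP in the gas phase for the trifluoromethyl member, -113.0 kcal/mol, is lower than that for the methylthio member, -109.9 kcal/mol.

For a last look at the barriers, the calculation also gives a barrier of 8.9 kcal/mol in electronic energy above the complex of the two partners at B3LYP-D3(BJ)/def2-SVP in the gas phase for the methylthio member. Beside it stands a barrier of 7.1 kcal/mol in electronic energy above the complex of the two partners at B3LYP-D3(BJ)/def2-SVP in the gas phase for the trifluoromethyl member.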